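Notes for myself on this step. I start at the reactant end, with the two separate molecules on the left of the arrow. As drawn, the whole step is `C[N-:8][N+:9]#[C:5]c1ccccc1.C[N:1]=[CH2:2]>>C[N:8]1[N:9]=[C:5](c2ccccc2)[N:1](C)[CH2:2]1`. As drawn, from left to right, this step is a 1,3-dipolar cycloaddition of a nitrile imine to an imine.

Take the left molecule, `C[N-:8][N+:9]#[C:5]c1ccccc1`. N8 carries a methyl group and the negative formal charge. N9 is bonded to N8 and has the positive formal charge, and it is joined to C5 by a triple bond. C5 bears the phenyl group. In the second molecule, `C[N:1]=[CH2:2]`, N1 bears a methyl group and is double-bonded to the methylene end, C2.

Now read across the arrow to `C[N:8]1[N:9]=[C:5](c2ccccc2)[N:1](C)[CH2:2]1`. N8, N9 and C5 make a chain of three atoms, N1 and C2 make a unit of two, so a ring of five atoms closes when the ends meet. Two bonds form, C5-N1 and N8-C2. N1-C2 drops to a single bond. C5-N9 is drawn triple on the left and double on the right.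

Numbers from here on need a convention. What follows is electronic energy at B3LYP-D3(BJ)/def2-SVP in the gas phase wherever nothing else is named, with each barrier counted from the complex of the two partners. The bond orders are of Wiberg's kind, in the IAO basis.

The atoms to watch are C5 with N1, and N8 with C2. 1% into the stretch of the path in which the bonds change, the electronic energy at B3LYP-D3(BJ)/def2-SVP in the gas phase stands at 3.1 kcal/mol above the complex of the two partners; C5-N1 is 2.57 Å long (bond order 0.06), N8-C2 is 2.69 Å long (0.06).

Where does the transition state lie? The transition state comes at 25% of the stretch of the path in which the bonds change. The climb to it is a barrier in electronic energy above the complex of the two partners at B3LYP-D3(BJ)/def2-SVP in the gas phase that comes to 6.3 kcal/mol. Right beside it stands a barrier in electronic energy above the complex of the two partners at ωB97M-V/def2-TZVP//B3LYP-D3(BJ)/def2-SVP in the gas phase that comes to 8.0 kcal/mol.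

How far have the two forming bonds come at this saddle point? The two forming bonds have made 20% of their change in bond order at the transition state, on average: by that measure (under 40% early, over 60% late) it is early; where it lies on the way, in per cent of the stretch, is another measure.

Do the two forming bonds change together or one after the other? Along the path C5-N1 changes before N8-C2. C5-N1 reaches half of its change at 38% of the stretch of the path in which the bonds change, and N8-C2 reaches half of its change at 64% of that stretch. The path runs in one stage.

Back to the same two atom pairs, C5 with N1 and N8 with C2. 98% into the stretch of the path in which the bonds change, the electronic energy at B3LYP-D3(BJ)/def2-SVP in the gas phase stands at 45.5 kcal/mol below the complex of the two partners; C5-N1 is 1.43 Å long (bond order 1.02), N8-C2 is 1.52 Å long (0.94). The point at 98% of that stretch is not the path's end: its energy stands 8.7 kcal/mol above the minimum at the product end of the path. The calculation gives a reaction energy in electronic energy between the minima at the two ends of the path at B3LYP-D3(BJ)/def2-SVP in the gas phase that comes to -54.2 kcal/mol.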